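`Cl[B:5](Cl)[CH2:4]/[CH:9]=[CH:8]/c1ccc(Br)cc1`

Start with nothing but the drawing. B5 carries two chlorine atoms and one carbon, the methylene C4. C4 is joined to C9, C9 is double-bonded to C8, and C8 bears a para-bromophenyl ring. The reaction as drawn is `Cl[B:5](Cl)[CH2:4]/[CH:9]=[CH:8]/c1ccc(Br)cc1>>Cl[B:5](Cl)[C@@H:8](c1ccc(Br)cc1)[CH:9]=[CH2:4]`. The step drawn here, read from left to right, is a 1,3-borotropic shift of an allylboron compound. B5-C8 forms and B5-C4 breaks, while C4-C9 rises to a double bond and C9-C8 drops to a single bond. The ring stays on C8, and the two chlorine atoms stay on B5.

What would let one boron atom reach from C4 to C8? The forecaster reasoned that the empty orbital on boron could overlap with the alkene while the old bond was still partly intact. The forecaster expected both bond changes to be coupled through that one orbital interaction, so they should run together in a single stage. The forecaster argued that the chlorine atoms would donate lone-pair density into the empty orbital, and that this should raise the barrier. The forecaster reasoned that the conjugation between the double bond and the ring would be lost, so the step should be uphill and the transition state should lie late. The forecaster guessed a figure for the barrier from these arguments.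

Now the calculation takes over. For all that comes, the charges are IAO charges and the bond orders are of Wiberg's kind, in the IAO basis. Unless something else is named, an energy here is an electronic energy at B3LYP-D3(BJ)/def2-SVP in the gas phase, and a barrier is counted from the minimum at the reactant end of the path.

Take B5-C8 and B5-C4 on the way up: how long are they? 24% into the stretch of the path in which the bonds change, the electronic energy at B3LYP-D3(BJ)/def2-SVP in the gas phase stands at 14.6 kcal/mol above the minimum at the reactant end of the path; B5-C8 is 2.32 Å long (bond order 0.19), B5-C4 is 1.59 Å long (0.91).

Where does the transition state lie? The transition state comes at 57% of the stretch of the path in which the bonds change. On position, the blind forecast that the transition state would be late does not hold: judged by how far the bond changes have come at the transition state, 57% on average (under 40% early, over 60% late), the transition state is central; the per cent of the stretch says where it lies on the way, which is another measure.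

Where does each of B5-C8 and B5-C4 stand in its own change? B5-C8 is half changed at 48% of the stretch of the path in which the bonds change, and B5-C4 is half changed at 58% of that stretch. The sequence: the blind forecast that the two bonds would change together along the path has the numbers leaning against it: they put B5-C8 ahead, though not by enough on every measure for a firm call.

How high is the barrier? The calculation arrives at a barrier in electronic energy above the minimum at the reactant end of the path at ωB97M-V/def2-TZVP//B3LYP-D3(BJ)/def2-SVP in the gas phase that comes to 22.5 kcal/mol. Beside it stands a barrier in electronic energy above the minimum at the reactant end of the path at B3LYP-D3(BJ)/def2-SVP in the gas phase that comes to 26.1 kcal/mol. The blind forecast of 20.0 kcal/mol for the barrier in electronic energy above the minimum at the reactant end of the path at B3LYP-D3(BJ)/def2-SVP in the gas phase came out 6.1 kcal/mol too low.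

Beyond the saddle, what remains of B5-C4 beside B5-C8? 74% into the stretch of the path in which the bonds change, the electronic energy at B3LYP-D3(BJ)/def2-SVP in the gas phase stands at 22.0 kcal/mol above the minimum at the reactant end of the path; B5-C8 is 1.62 Å long (bond order 0.82), B5-C4 is 2.23 Å long (0.27). At 74% of that stretch the path is not yet at its end: the energy there lies 15.8 kcal/mol above the minimum at the product end of the path. Next comes a 6.2 kcal/mol reaction energy in electronic energy between the minima at the two ends of the path at B3LYP-D3(BJ)/def2-SVP in the gas phase.

How many stages does the path have? The blind forecast that the path would run in one stage holds: the path runs in one stage.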